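`[CH:1]#[N+:6][S-:5].O=S(=O)(c1ccc(Cl)cc1)[C:2]#[N:9]`

Two new bonds have to be made, C1-N9 and S5-C2, in `[CH:1]#[N+:6][S-:5].O=S(=O)(c1ccc(Cl)cc1)[C:2]#[N:9]>>O=S(=O)(c1ccc(Cl)cc1)[c:2]1[s:5][n:6][cH:1][n:9]1`. No bond breaks as drawn. C1-N6 and N9-C2 are triple bonds on the left and ring bonds on the right. On the left, N6 carries the positive formal charge and S5 the negative one. The sulfonyl group stands on C2 on both sides, and the chlorophenyl ring stays on its sulfur. The product holds a five-membered ring. Its atoms are C2, S5, N6, C1 and N9. As drawn, from left to right, this step is a 1,3-dipolar cycloaddition of a nitrile sulfide to a cyano group.

I have the structures straight, and now I set my questions. How high is the saddle point above the two separated molecules? How much does that number move when I change the kind of energy? Where does the step end?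

Before any energy, I fix the setting, unless another is named: electronic energy, ωB97M-V/def2-TZVP//B3LYP-D3(BJ)/def2-SVP, the gas phase, with a barrier measured from the separated molecules. I begin with the bare electronic energy. The saddle point has a barrier that comes to 2.0 kcal/mol above the separated molecules, in electronic energy at ωB97M-V/def2-TZVP//B3LYP-D3(BJ)/def2-SVP in the gas phase. That is my reference number, and I keep it in view while I take the kinds in turn.

I move to the next kind. The step shows a barrier that comes to 3.1 kcal/mol above the separated molecules, in electronic energy with zero-point energy at ωB97M-V/def2-TZVP//B3LYP-D3(BJ)/def2-SVP in the gas phase. One kind further on, I write down a barrier that comes to 2.4 kcal/mol above the separated molecules, in enthalpy at ωB97M-V/def2-TZVP//B3LYP-D3(BJ)/def2-SVP in the gas phase. For these two kinds I also want the shift. At B3LYP-D3(BJ)/def2-SVP in the gas phase, electronic energy with zero-point energy in place of electronic energy raises the barrier, counted from the separated molecules, by 1.1 kcal/mol. At B3LYP-D3(BJ)/def2-SVP in the gas phase, enthalpy in place of electronic energy moves the barrier, counted from the separated molecules, by 0.4 kcal/mol: the two values count as about the same.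

Now every vibration counts as harmonic, and the saddle point stands at a barrier that comes to 13.7 kcal/mol above the separated molecules, in free energy (harmonic, 1 atm) at ωB97M-V/def2-TZVP//B3LYP-D3(BJ)/def2-SVP in the gas phase. Then I change how the low modes are treated. Grimme's treatment gives each vibration an entropy between that of a harmonic oscillator and that of a free rotor, nearer the rotor the softer the vibration, while zero-point energy and enthalpy stay harmonic. With that treatment I get a barrier that comes to 14.7 kcal/mol above the separated molecules, in free energy (low modes after Grimme, 1 atm) at ωB97M-V/def2-TZVP//B3LYP-D3(BJ)/def2-SVP in the gas phase.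

The standard state is the last thing to change. I swap the pressure reference for the concentration reference and go through both treatments again. For the harmonic free energy I note a barrier that comes to 11.8 kcal/mol above the separated molecules, in free energy (harmonic, 1 M) at ωB97M-V/def2-TZVP//B3LYP-D3(BJ)/def2-SVP in the gas phase. For the Grimme treatment I note a barrier that comes to 12.8 kcal/mol above the separated molecules, in free energy (low modes after Grimme, 1 M) at ωB97M-V/def2-TZVP//B3LYP-D3(BJ)/def2-SVP in the gas phase.

My last question is where the path ends.

The step shows a reaction energy that comes to -63.8 kcal/mol between the minima at the two ends of the path, in electronic energy at ωB97M-V/def2-TZVP//B3LYP-D3(BJ)/def2-SVP in the gas phase.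

The calculation also gives a reaction energy that comes to -57.7 kcal/mol between the minima at the two ends of the path, in electronic energy at B3LYP-D3(BJ)/def2-SVP in the gas phase.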